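`C/[CH:5]=[N+:6](/C)[O-:1].C1[CH:7]=[CH:2]1>>C[C@@H:5]1[N:6](C)[O:1][C@H:2]2C[C@@H:7]12`

`C/[N+:6]([O-:1])=[CH:5]/c1ccc(Cl)cc1.C1[CH:7]=[CH:2]1>>C[N:6]1[O:1][C@H:2]2C[C@H:7]2[C@@H:5]1c1ccc(Cl)cc1`

One class holds both reactions shown: taken from left to right as drawn, either one is a 1,3-dipolar cycloaddition of a nitrone to an alkene.

One change separates the two drawings: the group on C5 is a methyl in the methyl member and a 4-chlorophenyl in the 4-chlorophenyl member. Left-hand side of each: a nitrone and cyclopropene. In the nitrone, C5 carries one hydrogen and is double-bonded to N6; N6 has the positive formal charge, a methyl group and O1; O1 has the negative formal charge. Cyclopropene brings C7 and C2, double-bonded to each other, with a methylene group closing the three-membered ring. Right-hand side of each: one neutral bicyclic molecule, a five-membered ring of C5, N6, O1, C2 and C7 fused to the three-membered ring at C7-C2. Two bonds form: C5-C7 and O1-C2. C5-N6 drops to a single bond, C7-C2 drops to a single bond, and the formal charges on N6 and O1 are gone. The changed group sits directly on an atom whose bonds change, on both sides: on the left on C5 of the double bond to N6, on the right on the ring atom C5 that holds new bond C5-C7. In the 4-chlorophenyl member, the chlorine stands on the benzene ring, opposite the carbon bonded to C5.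

What is compared throughout is the electronic reaction energy in the gas phase; the structures of reactants and products were optimised once, at B3LYP-D3(BJ)/def2-SVP, and both levels use them; one definition serves both members: right-hand side less left-hand side, taken between the separate, relaxed molecules of the two sides; lower means further towards the negative; at 1.0 kcal/mol or less apart, two reaction energies are too close to call.

The methyl member's reaction energy at B3LYP-D3(BJ)/def2-SVP amounts to -52.1 kcal/mol, the 4-chlorophenyl member's to -48.9 kcal/mol; the methyl member's reaction energy is the lower of the two, by 3.2 kcal/mol.

The reaction energies at B3LYP-D3(BJ)/def2-TZVP are -45.5 kcal/mol (the methyl member) and -42.5 kcal/mol (the 4-chlorophenyl member): the methyl member is lower in reaction energy by 3.0 kcal/mol.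

On paper, the 4-chlorophenyl member's reaction forwards and the methyl member's backwards add up to an exchange, whose energy is the 4-chlorophenyl member's reaction energy less the methyl member's.

From B3LYP-D3(BJ)/def2-SVP to B3LYP-D3(BJ)/def2-TZVP, +6.6 kcal/mol is the shift of the methyl member's reaction energy and +6.4 kcal/mol that of the 4-chlorophenyl member's; the difference was +3.2 kcal/mol and becomes +3.0 kcal/mol: a change of 0.2 kcal/mol.

Within the class (286 counted pairs from 353 reactions), a reaction energy shifts by 7.1 kcal/mol in the median, a difference by 0.6 kcal/mol (sizes only); eight in ten differences change by 1.1 kcal/mol at most; 195 pairs can be ranked at B3LYP-D3(BJ)/def2-SVP, and at B3LYP-D3(BJ)/def2-TZVP the ranking is unchanged in 176, reversed in none and lost, as too close, in 19; this pair is part of that count.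

In the case of one more pair from this class, the difference at B3LYP-D3(BJ)/def2-SVP is kept as the estimate at B3LYP-D3(BJ)/def2-TZVP, with 1.1 kcal/mol either way covering eight cases out of ten; of the 195 ranked pairs the ranking survives in 176; one reaction energy alone shifts by 7.1 kcal/mol in the median, at least double the 0.6 kcal/mol of a difference; the 1.1 kcal/mol reflects how the differences scatter, not how accurate either level is.

This pair: a change of 0.2 kcal/mol in the difference, within the 1.1 kcal/mol that covers eight pairs in ten; at B3LYP-D3(BJ)/def2-SVP as at B3LYP-D3(BJ)/def2-TZVP, the lower reaction energy belongs to the methyl member.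

How often such an estimate holds was counted on some computed cases of the class; for further cases it may hold less often.

With the geometries unchanged, a better level, ωB97M-V/def2-TZVP, gives reaction energies of -55.3 kcal/mol for the methyl member and -54.4 kcal/mol for the 4-chlorophenyl member. By those values the two reaction energies are too close to rank.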